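Start with the groups on the reacting atoms, as you can read them from this drawing: `[H]/N=[C:8](/O)[C:4](C)(C)[C:5](N)=[O:1]>>[H]/N=[C:8](/O)[C:5]1(N)[O:1][C:4]1(C)C`. The steps classed with this one are steps that start from one molecule, taken from two public data sets and computed anew; they share one pattern of bonds with it: a carbon-carbon bond forms, a carbon-oxygen bond forms, a carbon-carbon bond breaks and a carbon-oxygen double bond becomes a single bond. Of a structure only the changing bonds, and which of them have an atom in common, decide on membership; 10 non-hydrogen atoms is the largest member's size. What sits on these atoms in the reactant? C4 is a quaternary carbon: it carries two methyl groups and stands between C5 and C8. C5 is the carbon of a primary amide, with its amino group and its double bond to O1. C8 carries a hydroxyl group and a double bond to an imine nitrogen that bears one hydrogen, so the reactant is an amide and an imidic acid joined through C4. Which bonds change? C4-C8 breaks and C5-C8 forms, which places C8 on the neighbouring carbon. C4-O1 forms, and C5-O1 drops to a single bond. What do the reacting atoms do at the saddle point? There C4, C5, C8 and O1 form a ring of four atoms. And what is new in the product? You now have a three-membered ring of O1, C4 and C5. C5 bears the amino group, C8, O1 and C4; C4 bears its two methyl groups, O1 and C5. Electronic energies in the gas phase, barriers from the minimum at the reactant end of the path; both levels on geometries from B3LYP-D3(BJ)/def2-SVP. The barrier of this step: 88.9 kcal/mol at M06-2X/def2-TZVP; 87.8 kcal/mol at ωB97M-V/def2-TZVP; the move, -1.1 kcal/mol. The class's own record, 119 steps computed alike: a median move of +0.6 kcal/mol, eight of ten from -1.3 kcal/mol to +2.0 kcal/mol: this step lies inside that span. The class's median move, +0.6 kcal/mol, is smaller than the allowance, so it is the allowance that counts; what carries over to a next step computed alike is the barrier at M06-2X/def2-TZVP plus the class's median, with an allowance of 1.9 kcal/mol, as an estimate of the barrier at ωB97M-V/def2-TZVP: the sum lay that near in eight of ten or more of the steps counted. With nothing added this step's barriers at M06-2X/def2-TZVP and at ωB97M-V/def2-TZVP lie 1.1 kcal/mol apart; the sum with the median, 89.5 kcal/mol, is 1.7 kcal/mol off, within the allowance; here the barrier at M06-2X/def2-TZVP taken as it is lies nearer than the sum. This step is itself among the 119 steps counted.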